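Let us start with what the forecaster could see, and what not. On the board are two drawn molecules, the ring they close, the list of bonds that change, and the method to be used. No energy, no distance, no orbital was on view. Partner A is `[O-:3][N+:4]#[C:7]Cl`, which bears O3, N4 and C7, and partner B is `CO/[CH:8]=[CH:6]/C=O`, which bears C6 and C8. The whole step reads `Cl[C:7]#[N+:4][O-:3].CO/[CH:8]=[CH:6]/C=O>>CO[C@H:8]1[C:7](Cl)=[N:4][O:3][C@@H:6]1C=O`. From the drawing alone we read that C7-C8 forms and O3-C6 forms, and that the product holds a ring of five atoms. C8 carries the methoxy group, C6 carries the aldehyde group, and C7 carries the chlorine.

Now the reasoning. The forecaster pictured a cycloaddition in which both new bonds would be made in one transition state. It reasoned that the methoxy group would push electron density toward C6, and that C8 would be the end open to a nucleophile. The forecaster mistook C7 for the more nucleophilic end of its molecule (in a nitrile oxide that end is the oxygen), so the contact from C7 to C8 was expected to be the shorter of the two at the saddle point. The contact from O3 to C6 was expected to be the longer one. For the barrier, the forecaster thought the chlorine would make its partner less nucleophilic and push the climb upward. The forecaster thought that the aldehyde group would partly make up for this. The forecaster assumed that the step would release much energy, since two sigma bonds would replace a pi bond and a dipole. On that ground the saddle point was expected to come early, with both new bonds still long.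

We turn to the optimised saddle point, and we begin with geometry. Its reacting atoms form a ring of five atoms, and the vibrational analysis shows a single imaginary frequency of 384i cm-1. For the carbon-carbon contact the structure has a C7-C8 distance of 2.12 Å at the transition state. The forecast of 2.15 Å for C7-C8 was 0.03 Å too long, which counts as a hit. At the other contact the calculation finds an O3-C6 distance of 2.38 Å. On this length, the forecast of 2.42 Å for O3-C6 was 0.04 Å too long, which counts as a hit. For scale, the finished ring shows a C7-C8 distance of 1.52 Å at the product end of the path and an O3-C6 distance of 1.44 Å.

How far along are the bonds electronically? A word on definitions: charges are IAO charges and bond orders are Wiberg bond orders in the IAO basis, at B3LYP-D3(BJ)/def2-SVP. With that settled, C7-C8 has made 35% of its change in bond order at the transition state, and O3-C6 has made 21% of its change in bond order. We can also note that on average the two forming bonds stand at 28% of their change in bond order. As to where the saddle point lies on the path, the blind forecast that the transition state would be early holds: the saddle point is early.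

What remains is energy, and here we need a convention: unless something else is named, an energy here is an electronic energy at ωB97M-V/def2-TZVP on geometries from B3LYP-D3(BJ)/def2-SVP in the gas phase, and a barrier is counted from the separated molecules. We look at the far side of the path before the climb. The ring closure comes with a reaction energy of -47.9 kcal/mol in electronic energy between the separate, relaxed molecules of the two sides at ωB97M-V/def2-TZVP//B3LYP-D3(BJ)/def2-SVP in the gas phase. We can ask what each molecule pays to reach its shape at the saddle point. In the decomposition, the 17.8 kcal/mol of electronic energy to distort partner A, the 6.0 kcal/mol of electronic energy to distort partner B and the electronic interaction energy of -16.5 kcal/mol between them add up to the barrier of 7.3 kcal/mol in electronic energy above the separated molecules at B3LYP-D3(BJ)/def2-SVP in the gas phase. With the energy evaluated again on the same geometry, we arrive at a barrier of 13.0 kcal/mol in electronic energy above the separated molecules at ωB97M-V/def2-TZVP//B3LYP-D3(BJ)/def2-SVP in the gas phase. The blind forecast of 13.0 kcal/mol for the barrier in electronic energy above the separated molecules at ωB97M-V/def2-TZVP//B3LYP-D3(BJ)/def2-SVP in the gas phase was exactly right, which counts as a hit.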